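How high is the barrier of this step? Before you touch any energy, you read the drawing, and you read it partner by partner.

`CCn1ccc2cccc([C@@H](c3ccc[c:1]([I:2])c3)n3ccnc3)c21.[Cu:4]<-1(<-[n]2c(-c3[n]1cccc3)cccc2)[N:3]1CCCC1=O>>[Cu:4]<-1([I:2])([c:1]2cccc([C@H](c3c4n(ccc4ccc3)CC)n3ccnc3)c2)(<-[n]2ccccc2-c2[n]1cccc2)[N:3]1C(CCC1)=O`

Energies and structures come from a neural network potential named OrbMol v2.

What do you see in the organic partner? It is a benzene ring with iodine I2 on its carbon C1. The same ring carries a methine carbon, and that carbon holds an imidazole, attached through a ring nitrogen, and an ethyl-substituted indole.

What sits on the metal? The ligands on Cu4 at the start include bipyridine and a deprotonated pyrrolidinone. The bipyridine reaches Cu4 through both of its ring nitrogens, and N3, the nitrogen of the five-membered lactam ring, is bonded to Cu4 directly. How do you read the bonds from the bipyridine? An arrow in the drawing is a bond whose two electrons come from the ligand.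

Which atoms move? As drawn, Cu4-C1 and Cu4-I2 form, and C1-I2 breaks. The imidazole, the indole and the ligands on the metal keep their connections from one side of the drawing to the other. The step is an oxidative addition of an aryl halide to a neutral copper complex.

What does the drawing leave open? Several things, and you take them in turn. Do the partners stand alone? The two molecules form one complex at the start. Has the iodine reached the metal yet? The aryl halide is not yet bound to Cu4 at the start, and its approach is part of the climb. Which spin state do you assign? The complex was computed as a singlet throughout.

Now let the shape speak, point by point. What happens to the bond that breaks? C1-I2 is 2.43 Å in the transition state, against 2.09 Å at the start and 3.12 Å at the end. And the new bonds on the metal? At the transition state Cu4-C1 is 2.06 Å, at the end 1.90 Å. Cu4-I2 goes from 2.54 Å at the saddle to 2.51 Å at the end. What do you read from the angles at the metal? The angle C1-Cu4-I2 is 63° at the transition state and 89° at the end. At the transition state the angle N3-Cu4-C1 is 92°, at the end 81°. And the lactam nitrogen? Cu4-N3 is 1.96 Å in the transition structure and 1.90 Å at the end.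

Now you come back to the opening question. OrbMol v2 was fitted to ωB97M-V/def2-TZVPD, and a small network trained at that level on similar steps corrected the electronic energies. The electronic energies hold no zero-point energy. Barriers are counted from the first minimum, in gas-phase electronic energy, if nothing else is said. The climb to the saddle point comes to an activation barrier of 21.0 kcal/mol in electronic energy. Only one starting arrangement and conformer of the partners was followed. And where does the walk finish? Counted from the start, the final form is 15.7 kcal/mol higher in electronic energy. The thermal terms were taken from the potential without the correction. Take those terms in, and you read 19.4 kcal/mol as the free energy of activation at 298 K and one atmosphere (Grimme's treatment of low modes), and in free energy at 298 K the end lies at 13.3 kcal/mol against the start. Just this one step of the cycle was computed. One nitrogen of the chelating ligand is held only loosely by copper once this step has ended.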